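`C[C:3]#[N+:1][CH2-:8].CS(=O)(=O)[C:5](C)=[CH2:7]`

What changes in this ring closure if the group on C5 is a methylsulfonyl group in one reaction and a formyl group in the other?

Let us begin with what the drawings show. The methylsulfonyl member is `C[C:3]#[N+:1][CH2-:8].CS(=O)(=O)[C:5](C)=[CH2:7]>>CS(=O)(=O)[C@:5]1(C)[C:3](C)=[N:1][CH2:8][CH2:7]1`, and the formyl member is `C[C:3]#[N+:1][CH2-:8].C[C:5](C=O)=[CH2:7]>>C[C:3]1=[N:1][CH2:8][CH2:7][C@:5]1(C)C=O`. Both start from the same molecule, `[CH2-:8][N+:1]#[C:3]C`, with a methyl group on C3 and a bare methylene end at C8, and N1 sits between those two carbons. In the alkene, C5 carries a methyl group and the group that varies, while C7 is a bare methylene end. C3-C5 forms and C8-C7 forms. The product in each case is a five-membered ring holding one nitrogen. The one change stands directly on C5, an atom that gains a bond, and it stands next to C7, the other alkene carbon, which gains a bond too.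

From these structures alone, one would expect the formyl member to have the lower barrier. The forecaster reasoned that the formyl group would stay conjugated with the double bond and would pull the alkene's empty orbital down strongly. The forecaster argued that the methylsulfonyl group would lower that orbital less. It expected the methylsulfonyl group to stand in the way of the new bond at C5. The forecaster concluded that both effects would push the same way and would give the formyl member its lower barrier by a definite margin.

What follows is electronic energy at ωB97M-V/def2-TZVP on geometries from B3LYP-D3(BJ)/def2-SVP in the gas phase, with each barrier counted from the separated molecules, wherever nothing else is named. The blind forecast that the formyl member would have the lower barrier does not hold: the barrier in electronic energy above the separated molecules at ωB97M-V/def2-TZVP//B3LYP-D3(BJ)/def2-SVP in the gas phase for the formyl member, -0.3 kcal/mol, is higher than that for the methylsulfonyl member, -3.2 kcal/mol. On the size of the gap, the blind forecast of 3.5 kcal/mol for the gap by which the formyl member would lie below the other, both barriers taken in electronic energy above the separated molecules at ωB97M-V/def2-TZVP//B3LYP-D3(BJ)/def2-SVP in the gas phase, came out 6.4 kcal/mol too large. In the calculation, the barrier in electronic energy above the separated molecules at ωB97M-V/def2-TZVP//B3LYP-D3(BJ)/def2-SVP in the gas phase of the methylsulfonyl member lies 2.9 kcal/mol below that of the formyl member.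

Now look at the two transition states, one bond at a time. Bond orders are Wiberg bond orders in the IAO basis, at B3LYP-D3(BJ)/def2-SVP. The transition state is early in both members. The varied group stands on C5, and the bond that C5 gains is C3-C5. The two members are about the same in the mean share of their change in bond order that the two forming bonds have made and the share of its change in bond order that C3-C5 has made, all at the transition state. The neighbouring carbon C7 gains the other new bond, C8-C7. The share of its change in bond order that C8-C7 has made at the transition state of the formyl member, 26%, is larger than that at the transition state of the methylsulfonyl member, 20%. The next thing to ask is how evenly the two new bonds change. The synchronicity at the transition state of the methylsulfonyl member, 0.83, is larger than that at the transition state of the formyl member, 0.61.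

Then comes the end of the step, with the finished ring in each member. The reaction energy in electronic energy between the separate, relaxed molecules of the two sides at ωB97M-V/def2-TZVP//B3LYP-D3(BJ)/def2-SVP in the gas phase for the methylsulfonyl member, -80.1 kcal/mol, is lower than that for the formyl member, -73.8 kcal/mol. The level of the geometries gives one more comparison for you to weigh. The barrier in electronic energy above the separated molecules at B3LYP-D3(BJ)/def2-SVP in the gas phase for the formyl member, -4.1 kcal/mol, is higher than that for the methylsulfonyl member, -9.0 kcal/mol.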